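What sits on the reacting atoms in `c1coc([C:3](/[CH:1]=[CH:6]/CCC[CH:5]=[CH2:8])=[CH2:9])c1>>c1coc([C:3]2=[CH:1][C@@H:6]3CCC[C@@H:5]3[CH2:8][CH2:9]2)c1`? A furan ring hangs on C3, which also bears C1 and the methylene end C9. C1 is double-bonded to C6. C6 carries a saturated chain of three carbons, and that chain ends at C5, whose double bond runs to the methylene end C8.

Which bonds change? Two bonds form, C6-C5 and C9-C8. C1-C3 rises to a double bond, while C6-C1, C3-C9 and C5-C8 each drop to a single bond. The product `C1=C(c2ccco2)CC[C@H]2CCC[C@@H]12` holds a five-membered ring fused to a six-membered ring. At the saddle point the ring fusion is cis. The step drawn here, read from left to right, is an intramolecular Diels-Alder reaction.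

What should the structures alone lead one to expect? The forecaster judged the alkene at C5 and C8 to be unactivated. It thought the furyl group on C3 would help slightly. It reasoned that the short chain would cost little in the cis arrangement. For the overall energy, the forecaster reasoned that trading two pi bonds for two sigma bonds should be strongly exothermic. The cis-fused rings were expected to give some of that gain back.

How high is the saddle point? Energies are given in electronic energy at ωB97M-V/def2-TZVP//B3LYP-D3(BJ)/def2-SVP in the gas phase, unless something else is named, and a barrier is counted from the reactant at its lowest located minimum. For this step the calculation finds a barrier of 24.9 kcal/mol in electronic energy above the reactant at its lowest located minimum at ωB97M-V/def2-TZVP//B3LYP-D3(BJ)/def2-SVP in the gas phase. The blind forecast of 26.0 kcal/mol for the barrier in electronic energy above the reactant at its lowest located minimum at ωB97M-V/def2-TZVP//B3LYP-D3(BJ)/def2-SVP in the gas phase came out 1.1 kcal/mol too high, which counts as a hit.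

What does the kind of energy do to that barrier? Zero-point energy is the vibrational energy that a molecule keeps even at absolute zero. With that term included, the calculation has a barrier of 25.6 kcal/mol in electronic energy with zero-point energy above the reactant at its lowest located minimum at ωB97M-V/def2-TZVP//B3LYP-D3(BJ)/def2-SVP in the gas phase. Enthalpy gives a barrier of 24.2 kcal/mol in enthalpy above the reactant at its lowest located minimum at ωB97M-V/def2-TZVP//B3LYP-D3(BJ)/def2-SVP in the gas phase. Harmonic free energy gives a barrier of 28.4 kcal/mol in free energy (harmonic, 1 M) above the reactant at its lowest located minimum at ωB97M-V/def2-TZVP//B3LYP-D3(BJ)/def2-SVP in the gas phase. Treating the low modes after Grimme gives a barrier of 27.5 kcal/mol in free energy (low modes after Grimme, 1 M) above the reactant at its lowest located minimum at ωB97M-V/def2-TZVP//B3LYP-D3(BJ)/def2-SVP in the gas phase.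

And the level of theory? On the geometries optimised at B3LYP-D3(BJ)/def2-SVP, the saddle point's and those of the minima on both sides, the barrier in electronic energy above the reactant at its lowest located minimum in the gas phase comes to 18.8 kcal/mol at B3LYP-D3(BJ)/def2-SVP, 18.8 kcal/mol at B3LYP-D3(BJ)/6-31G(d), 21.5 kcal/mol at M06-2X/6-31G(d), 25.0 kcal/mol at ωB97X-D/6-311+G(d,p) and 24.9 kcal/mol at ωB97M-V/def2-TZVP.

What does a continuum solvent do? Two solvents come last. Going from the gas phase to the SMD (solvation model based on density) continuum model of toluene at B3LYP-D3(BJ)/def2-SVP, in electronic energy, moves the barrier, counted from the reactant at its lowest located minimum, by 0.1 kcal/mol, which counts as about the same. Going from the gas phase to the SMD (solvation model based on density) continuum model of acetonitrile at B3LYP-D3(BJ)/def2-SVP, in electronic energy, moves the barrier, counted from the reactant at its lowest located minimum, by 0.1 kcal/mol, which counts as about the same.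

Where does the step lead? The path ends at a reaction energy of -40.7 kcal/mol in electronic energy between the minima at the two ends of the path at ωB97M-V/def2-TZVP//B3LYP-D3(BJ)/def2-SVP in the gas phase. The blind forecast of -37.0 kcal/mol for the reaction energy in electronic energy between the separate, relaxed molecules of the two sides at ωB97M-V/def2-TZVP//B3LYP-D3(BJ)/def2-SVP in the gas phase came out 4.4 kcal/mol too high.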